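`CN(C)C(=O)[CH:9]=[N+:2]=[N-:4].COC[C:7]#[CH:6]>>COC[C:7]1=[CH:6][N:4]=[N:2][C@@H:9]1C(=O)N(C)C`

`CN(C)C(=O)[CH:9]=[N+:2]=[N-:4].C1CC1[C:7]#[CH:6]>>CN(C)C(=O)[C@H:9]1[N:2]=[N:4][CH:6]=[C:7]1C1CC1`

Each of the two reactions drawn here, read from left to right, is a 1,3-dipolar cycloaddition of a diazo compound to an alkyne.

The methoxymethyl member and the cyclopropyl member share one reactant, a diazo compound: C9 carries a hydrogen and a dimethylamide group and is doubly bonded to N2, which bears a formal positive charge and is doubly bonded to the terminal N4, with its formal negative charge. Each partner is a terminal alkyne, with the triple bond C7-C6 and a hydrogen on C6. In both reactions two bonds form, C9-C7 and N4-C6, and no bond breaks as drawn. C9-N2 drops to a single bond, and C7-C6 drops to a double bond. The atoms C9, N2, N4, C6 and C7 close into a ring of five atoms. The one group that differs stands on C7, an atom that gains a bond: the methoxymethyl member has a methylene carbon there, joined through oxygen to a methyl group, and the cyclopropyl member has a carbon of a three-membered ring. Each product is a neutral ring with a double bond between N2 and N4 and another between C6 and C7. In it, C9 is a ring carbon bearing hydrogen and the dimethylamide group, drawn as one stereoisomer.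

For either member a barrier is the height above the separated molecules; no lower barrier is named where the two lie within 1.0 kcal/mol; every barrier below is an electronic energy at B3LYP-D3(BJ)/def2-SVP; each structure is the one optimised in the gas phase, with the solvent model added by a single-point calculation.

In the gas phase, the methoxymethyl member has a barrier of 12.7 kcal/mol and the cyclopropyl member one of 15.5 kcal/mol: the methoxymethyl member has the lower barrier, by 2.8 kcal/mol.

The barriers in a conductor-like polarizable continuum model of toluene are 14.8 kcal/mol for the methoxymethyl member and 17.2 kcal/mol for the cyclopropyl member; the methoxymethyl member's is the lower by 2.4 kcal/mol.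

Set against the gas phase, the conductor-like model of toluene moves the methoxymethyl member's barrier by +2.1 kcal/mol and the cyclopropyl member's by +1.7 kcal/mol; the cyclopropyl member's barrier less the methoxymethyl member's makes a gap of +2.8 kcal/mol before the change and of +2.4 kcal/mol after, a move of 0.4 kcal/mol.

With 326 pairs of 312 reactions of this class counted, 0.9 kcal/mol is the median size of a barrier's move and 0.3 kcal/mol that of a gap's; eight of ten gaps move by 0.7 kcal/mol or less; among the 225 pairs with a called gap in the gas phase the order is the same in the conductor-like model of toluene for 211, the other way round for none and too close to call for 14; this pair is among those counted.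

For a further pair of this class, take the gap in the gas phase as the estimate of the gap in the conductor-like model of toluene, usually to within 0.7 kcal/mol; a barrier by itself moves by 0.9 kcal/mol in the median, at least twice as far as a gap (0.3 kcal/mol); the 0.7 kcal/mol comes from the spread of the gaps' moves and says nothing of the error of the continuum model.

This pair's gap moves by 0.4 kcal/mol, within the allowance of 0.7 kcal/mol; the pair's order holds: the methoxymethyl member has the lower barrier in the gas phase and in the conductor-like model of toluene.

How often such an estimate holds was counted on some computed cases of the class; for further cases it may hold less often.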